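The forecaster could see the two drawn structures, the list of bonds that change, the method and the medium; it could see no energy, no distance and no charge from the calculation. The reactant `[CH3:3][O:7][N:4](C)C(C)(C)O` carries a methoxy group on a nitrogen atom that also bears a methyl group and a carbon with two methyl groups and a hydroxyl group. The product `CC(C)(O)[N+:4](C)([CH3:3])[O-:7]` has the same skeleton, but the methyl carbon C3 now sits on N4, which is drawn with a positive formal charge, and O7 is drawn with a negative one. In labelled form the step is `CC(C)(O)[N:4](C)[O:7][CH3:3]>>CC(C)(O)[N+:4](C)([O-:7])[CH3:3]`. C3-N4 forms and C3-O7 breaks, while N4 and O7 are bonded to each other on both sides of the arrow. The migrating carbon therefore moves between two atoms that are direct neighbours.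

From this the forecaster reasoned that C3 would have to bridge N4 and O7 in a tight ring of three atoms. It reasoned that the angle at C3 would be forced to be very acute, so that the overlap with both partners should be poor. The forecaster argued that a plain methyl group should lack the support that an allyl or benzyl fragment could lend to such a shift, and it expected a very high barrier on that account. The forecaster judged that the product, with its separated formal charges and no surroundings to steady them, should lie above the neutral reactant. It inferred that the saddle point should therefore look like the product. The forming bond was expected to be already fairly short, and the breaking bond was expected to be noticeably stretched.

The geometry comes before the energy. For the bond to oxygen, the optimised structures have a C3-O7 distance of 1.41 Å at the reactant end of the path, and for the bond to nitrogen a C3-N4 distance of 1.50 Å at the product end of the path; these are the two reference values between which the migrating methyl group travels. As to the course of the path, the path runs in one stage. At the saddle point the new bond shows a C3-N4 distance of 1.79 Å at the transition state. The forecast of 1.88 Å for C3-N4 was 0.09 Å too long, which counts as a hit. The old bond shows a C3-O7 distance of 1.85 Å. For this second distance, the forecast of 2.02 Å for C3-O7 was 0.17 Å too long.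

How the electrons are shared at this point is the next question, and a convention is needed for it: the charges are IAO charges and the bond orders are of Wiberg's kind, in the IAO basis, at B3LYP-D3(BJ)/def2-SVP. The calculation assigns a bond order of 0.52 for C3-N4 at the transition state and a bond order of 0.41 for C3-O7. Set against the end points, C3-N4 has covered 55% of the way to its product bond order, and C3-O7 has covered 62% of the way to its product bond order. Over both bonds, on average the two forming and breaking bonds stand at 59% of their change in bond order. Concerning the place of the saddle point along the path, the blind forecast that the transition state would be late does not hold: this is a central transition state.

The charges can be followed atom by atom. O7 has a charge of -0.33 e on O7 at the reactant end of the path and a charge of -0.58 e on O7 at the transition state. N4 has a charge of -0.12 e on N4 at the reactant end of the path and a charge of 0.03 e on N4 at the transition state. The migrating carbon has a charge of -0.15 e on C3 at the reactant end of the path and a charge of -0.14 e on C3 at the transition state.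

What remains is the energy, and its convention is stated once: unless something else is named, an energy here is an electronic energy at ωB97M-V/def2-TZVP on geometries from B3LYP-D3(BJ)/def2-SVP in the gas phase, and a barrier is counted from the minimum at the reactant end of the path. Between the two ends, the computed path has a reaction energy in electronic energy between the minima at the two ends of the path at ωB97M-V/def2-TZVP//B3LYP-D3(BJ)/def2-SVP in the gas phase that comes to 12.1 kcal/mol. The shift of the methyl group meets a 73.5 kcal/mol barrier in electronic energy above the minimum at the reactant end of the path at ωB97M-V/def2-TZVP//B3LYP-D3(BJ)/def2-SVP in the gas phase. The blind forecast of 60.0 kcal/mol for the barrier in electronic energy above the minimum at the reactant end of the path at ωB97M-V/def2-TZVP//B3LYP-D3(BJ)/def2-SVP in the gas phase was 13.5 kcal/mol too low.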